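`N#Cc1cccc([C:2]2([C:4](=O)[N:5]=[N+:6]=[N-:3])CCC2)c1`

Three bonds have to be made or broken here, C2-N5, C2-C4 and N5-N6, and you can find them by their labels in `N#Cc1cccc([C:2]2([C:4](=O)[N:5]=[N+:6]=[N-:3])CCC2)c1>>N#Cc1cccc([C:2]2([N:5]=[C:4]=O)CCC2)c1.[N:6]#[N:3]`. As drawn, from left to right, this step is a Curtius rearrangement. What becomes of each of them? C2-N5 forms, a bond with no counterpart on the left. C2-C4 breaks, and N5-N6 breaks. What is the molecule on the left? It is an acyl azide: C4 is a carbonyl carbon, bound to its oxygen by a double bond and to C2 and N5 by single bonds, while N5, N6 and N3 make up the azide chain, with a formal plus charge on N6 and a formal minus charge on N3. What sits on C2? C2 is a member of a four-membered carbocycle, with three methylene groups as the other ring atoms, and it also bears a benzene ring that carries a cyano group in the meta position. Now the right side, where you find two molecules. One is an isocyanate: N5 stands on C2, and C4 lies between N5 and the oxygen, with a double bond on each side of C4. C4-N5 rises to a double bond. The other molecule is dinitrogen, made of N6 and N3 alone; N6-N3, drawn double in the azide, is a triple bond here, and neither atom carries a formal charge. Both levels are run on one set of geometries, from B3LYP-D3(BJ)/def2-SVP; by reaction energy is meant the difference between the separate, relaxed molecules of the two sides; the comparison is of electronic energies in the gas phase. This step's reaction energy is -43.3 kcal/mol at B3LYP-D3(BJ)/def2-SVP and -48.4 kcal/mol at B3LYP-D3(BJ)/def2-TZVP, a shift of -5.1 kcal/mol. Within the class, over 224 counted steps, the shift has a median of -4.8 kcal/mol, eight of ten from -5.4 kcal/mol to -4.5 kcal/mol; this step is among those counted and lies inside that span. As to a further step of the class, take 4.8 kcal/mol off its reaction energy at B3LYP-D3(BJ)/def2-SVP to estimate the one at B3LYP-D3(BJ)/def2-TZVP, allowing 0.6 kcal/mol (how far the span above reaches from its median); the margin is on the shift between the two levels alone, not on how accurate either level is. This step by the rule: -43.3 kcal/mol less 4.8 kcal/mol comes to -48.1 kcal/mol; the calculation at B3LYP-D3(BJ)/def2-TZVP has -48.4 kcal/mol, a gap of 0.3 kcal/mol, inside the margin.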